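The groups on and next to the reacting atoms are what to read off this drawing: `C/[N:1]=[N+:6](\C)[N-:4]C(=O)C(F)(F)F.C/[CH:3]=[CH:5]\C>>C[N:1]1[N:6](C)[N:4](C(=O)C(F)(F)F)[C@@H:5](C)[C@H:3]1C`. As drawn, from left to right, this step is a 1,3-dipolar cycloaddition of an azimine to an alkene.

The azimine is a chain of three nitrogens, with N6 in the middle between N1 and N4. N1, at one end, carries a methyl group and is double-bonded to N6. N6 carries a second methyl group and the formal positive charge. N4, at the other end, carries the formal negative charge and a trifluoroacetyl group, whose carbonyl carbon is bonded directly to N4 and whose three fluorines sit on the neighbouring carbon. The alkene is a chain of four carbons with C3 and C5 as its double-bonded pair. Each of these two carries one hydrogen and one methyl group, and the two methyl groups are drawn on the same side of the double bond.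

Two bonds form: N1-C3 and N4-C5. N1-N6 drops to a single bond, and C3-C5 drops to a single bond. The product is a five-membered ring with the atoms N1, N6, N4, C5 and C3 in that order, and it carries no formal charges. C3 and C5 are drawn as stereocentres in it. The saddle point has the exo shape, and the reference group on the alkene is methyl.

A solvent model enters by single points alone, on the geometries optimised in the gas phase; each barrier stands above the separated molecules; all barriers rest on electronic energies from B3LYP-D3(BJ)/def2-SVP. This step has a barrier of 4.4 kcal/mol in the gas phase and one of 9.3 kcal/mol in a conductor-like polarizable continuum model of acetonitrile; the shift with the change of medium is +4.9 kcal/mol. Across the 203 steps counted in this class, the shifts centre on a median of +4.1 kcal/mol, with eight of ten inside +1.7 kcal/mol to +6.3 kcal/mol; this step belongs to those counted and lies within that span. Where a further step of this class comes in, the class's rule gives that step's barrier in the conductor-like model of acetonitrile as the one in the gas phase plus 4.1 kcal/mol; the margin that goes with the estimate is 2.4 kcal/mol (so far does the span reach from its median); the margin is on the shift alone, not on how true the continuum model is; at 2.4 kcal/mol the margin is over half of the median's 4.1 kcal/mol: the rule says which way the barrier shifts rather than how far. For the step at hand, 4.4 kcal/mol plus 4.1 kcal/mol gives 8.5 kcal/mol, beside 9.3 kcal/mol computed in the conductor-like model of acetonitrile; the two lie 0.8 kcal/mol apart, inside the margin; the barrier in the gas phase, left as it is, lies 4.9 kcal/mol from the value computed in the conductor-like model of acetonitrile. This step's gas-phase barrier is better taken from ωB97M-V/def2-TZVP, which on the same geometries gives 12.5 kcal/mol.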